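`[CH:3]#[N+:6][NH-:1].COC(=O)C[N:5]=[CH2:8]`

What is the barrier of this step, and on which choices does its number depend?

The ring of five atoms in which the bonds change is made up of N1, N6, C3, N5 and C8, in the step `[CH:3]#[N+:6][NH-:1].COC(=O)C[N:5]=[CH2:8]>>COC(=O)C[N:5]1[CH:3]=[N:6][NH:1][CH2:8]1`. One partner carries a positive formal charge on N6 and a negative one on N1. The other brings the double bond N5-C8, and an ester group stands one carbon away from N5. Two bonds form, C3-N5 and N1-C8. N5-C8 drops to a single bond. C3-N6, drawn triple on the left, is drawn double on the right.

The step drawn here, read from left to right, is a 1,3-dipolar cycloaddition of a nitrile imine to an imine.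

How high does the saddle point lie? From which zero is its height counted, and in which kind of energy? Unless something else is named, an energy here is an electronic energy at ωB97M-V/def2-TZVP on geometries from B3LYP-D3(BJ)/def2-SVP in the gas phase and a barrier is counted from the separated molecules. On that footing the calculation places the saddle point at a barrier of 4.7 kcal/mol above the separated molecules, in electronic energy at ωB97M-V/def2-TZVP//B3LYP-D3(BJ)/def2-SVP in the gas phase.

Each value below belongs to this same saddle point, and the accounting is what differs. What happens to the number once zero-point energy enters? The step then carries a barrier of 6.5 kcal/mol above the separated molecules, in electronic energy with zero-point energy at ωB97M-V/def2-TZVP//B3LYP-D3(BJ)/def2-SVP in the gas phase. How high is it in enthalpy? Here the step has a barrier of 5.7 kcal/mol above the separated molecules, in enthalpy at ωB97M-V/def2-TZVP//B3LYP-D3(BJ)/def2-SVP in the gas phase.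

The free energy of activation is the difference in Gibbs free energy between the saddle point and the reactants in their standard state. For this kind of energy the step carries a barrier of 18.6 kcal/mol above the separated molecules, in free energy (harmonic, 1 atm) at ωB97M-V/def2-TZVP//B3LYP-D3(BJ)/def2-SVP in the gas phase. The treatment of the low modes is the next choice, and it gives a barrier of 18.6 kcal/mol above the separated molecules, in free energy (low modes after Grimme, 1 atm) at ωB97M-V/def2-TZVP//B3LYP-D3(BJ)/def2-SVP in the gas phase. The standard state is the last choice, and it gives a barrier of 16.7 kcal/mol above the separated molecules, in free energy (low modes after Grimme, 1 M) at ωB97M-V/def2-TZVP//B3LYP-D3(BJ)/def2-SVP in the gas phase.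

All of these count from the two partners at infinite separation. Is there another place to start? The partners also form a complex, a minimum of its own at the reactant end of the path. The same saddle point stands at a barrier of 11.8 kcal/mol above the complex of the two partners, in electronic energy at ωB97M-V/def2-TZVP//B3LYP-D3(BJ)/def2-SVP in the gas phase. The calculation also has a barrier of 13.7 kcal/mol above the complex of the two partners, in free energy (low modes after Grimme, 1 atm) at ωB97M-V/def2-TZVP//B3LYP-D3(BJ)/def2-SVP in the gas phase.

How far apart do the two zeros lie? Counted from the complex of the two partners the barrier in electronic energy at B3LYP-D3(BJ)/def2-SVP in the gas phase is 10.0 kcal/mol higher than counted from the separated molecules. One caution: in a basis of this size each partner borrows the other's basis functions once the two are close, which lowers the complex and the transition state by a few kcal/mol against the separated molecules (basis-set superposition).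

Where does the step lead? It leads to the five-membered ring of `COC(=O)CN1C=NNC1`. The step shows a -51.7 kcal/mol reaction energy between the minima at the two ends of the path, in electronic energy at B3LYP-D3(BJ)/def2-SVP in the gas phase. It also shows a -57.8 kcal/mol reaction energy between the minima at the two ends of the path, in electronic energy at ωB97M-V/def2-TZVP//B3LYP-D3(BJ)/def2-SVP in the gas phase.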